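Question: for the step `C/[N+:6]([CH2-:4])=[CH:3]/C#N.FC(F)(F)C(F)(F)[CH:9]=[CH2:8]>>C[N:6]1[CH2:4][C@H:9](C(F)(F)C(F)(F)F)[CH2:8][C@H:3]1C#N`, how high is the barrier in each of two calculations on one set of geometries, where does this step stand among its class, and what is to be allowed for on a next step of that class?

A cyano group sits on C3 of `[CH2-:4]/[N+:6](C)=[CH:3]\C#N` and a methyl group on N6, and a pentafluoroethyl group sits on C9 of `C=CC(F)(F)C(F)(F)F`. As drawn, from left to right, this step is a 1,3-dipolar cycloaddition of an azomethine ylide to an alkene.

The ylide is a chain of three atoms with C3 and C4 as its ends and N6 in the middle. N6 carries the formal positive charge and is joined to C3 by a double bond and to C4 by a single bond. C4 is a methylene end with the formal negative charge, and C3 bears one hydrogen beside its cyano group. The alkene offers two carbons: C8, a methylene end with two hydrogens, and C9, which bears one hydrogen and the pentafluoroethyl group. All the fluorine atoms stand on that group, and neither C8 nor C9 carries one. Two bonds form. The new bond C3-C8 joins the cyano-bearing end of the ylide to the methylene end of the alkene, and the new bond C4-C9 joins the methylene end of the ylide to the substituted carbon of the alkene. C8-C9 drops to a single bond. The product `C[N:6]1[CH2:4][C@H:9](C(F)(F)C(F)(F)F)[CH2:8][C@H:3]1C#N` is a five-membered ring of N6, C4, C9, C8 and C3, with no formal charge on any atom; C3 now bears the cyano group on a ring carbon with four single-bonded neighbours, and C3 and C9 are drawn as stereocentres.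

Counted from the complex of the two partners: electronic energies, gas phase, geometries from B3LYP-D3(BJ)/def2-SVP throughout. From the separated molecules this step's barrier at B3LYP-D3(BJ)/def2-SVP reads -7.0 kcal/mol: the minus sign means that the saddle point lies below them; they first bind to a complex 10.4 kcal/mol below them, and from that complex the barriers here are counted. Keep basis-set superposition in mind: with a double-zeta basis, partners that sit close use each other's basis functions, so the complex and the saddle point both come out a few kcal/mol too low relative to the separated molecules. This step's barrier is 3.4 kcal/mol at B3LYP-D3(BJ)/def2-SVP and 5.0 kcal/mol at B3LYP-D3(BJ)/def2-TZVP: it moves by +1.6 kcal/mol. Eight of ten of the 308 steps of its class computed alike show a move between +0.8 kcal/mol and +1.9 kcal/mol, with a median of +1.4 kcal/mol: this step lies inside that span. Add the class's median to a barrier at B3LYP-D3(BJ)/def2-SVP: in eight of ten or more of these steps the sum lay within 0.6 kcal/mol of the barrier at B3LYP-D3(BJ)/def2-TZVP; on a next step of the class allow for as much. For this step too the sum came within the allowance: 4.8 kcal/mol, 0.2 kcal/mol from its barrier at B3LYP-D3(BJ)/def2-TZVP; without the median added the miss is 1.6 kcal/mol; this step is itself among the 308 steps counted.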